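The question: what does the step `Cl[C:9]1=[CH:6][C@@H:7]2[CH:3]=[CH:8][C@H:5]1[CH2:1][CH2:11]2>>Cl[c:9]1[cH:6][cH:7][cH:3][cH:8][cH:5]1.[CH2:1]=[CH2:11]` do to its bonds, and how high is its barrier?

Two bonds have to break, C7-C11 and C5-C1, and no new bond forms between separate atoms. In `Cl[C:9]1=[CH:6][C@@H:7]2[CH:3]=[CH:8][C@H:5]1[CH2:1][CH2:11]2` the bridgeheads C5 and C7 are linked by three bridges of two carbons each: C9 and C6, C8 and C3, and the saturated pair C1 and C11. Any two of these bridges make a six-membered ring, so the drawn skeleton holds three such rings that share the bridgeheads. Chlorine stands on C9, which is bonded to C5, while C6, the other end of that bridge, carries hydrogen and is bonded to C7. The two bridgeheads are therefore different, and the two breaking bonds are different bonds.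

With C7-C11 and C5-C1 broken, the saturated bridge leaves as a molecule of its own: C1-C11 rises to a double bond, and C1 and C11 keep two hydrogens each in `C=C`. The six carbons left behind, C9, C6, C7, C3, C8 and C5, make up the ring of `Cl[c:9]1[cH:6][cH:7][cH:3][cH:8][cH:5]1`. In that ring C7-C6, C7-C3, C9-C5 and C5-C8 gain double-bond character, whereas C6-C9 and C8-C3, drawn double in the reactant, end as bonds of the benzene ring. No hydrogen moves, and chlorine stays on C9. Read backward, the step is ethene adding across C5 and C7, the two ring carbons that stand opposite each other in chlorobenzene. The structures give the bonds; the height of the barrier is the part of the question still open.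

No structure was relaxed in a solvent: each number there rests on single points at the gas-phase geometries and is set against the gas phase; energies are electronic, at B3LYP-D3(BJ)/def2-SVP, the barrier counted from the minimum at the reactant end of the path; 0.5 kcal/mol or less counts as about the same. For this step the calculation finds a barrier of 29.3 kcal/mol in the gas phase. The conductor-like model lowers the barrier by 0.5 kcal/mol in acetonitrile and lowers it by 0.3 kcal/mol in toluene: both count as about the same as in the gas phase. SMD raises the barrier by 0.1 kcal/mol in acetonitrile and raises it by 0.5 kcal/mol in toluene: both count as about the same as in the gas phase. Between the conductor-like model and SMD the barrier differs most for toluene: by 0.8 kcal/mol, SMD's being the higher. The charges are IAO charges. The labelled atoms are the eight carbons as drawn, C9, C6, C7, C3, C8 and C5 of the future ring and C1 and C11 of the saturated bridge; at them C7-C11 and C5-C1 break, C1-C11 rises to a double bond, and the six bonds of the ring change their order. Signs aside, the labelled atoms bear about as much charge at the transition state as at the reactant end of the path. Of every 100 steps computed alike whose labelled atoms bear about as much charge, signs aside, at the transition state, acetonitrile in the conductor-like model lowers the barrier in 51, leaves it about the same in 33 and raises it in 16: this step is one of the 33 with about the same barrier; in SMD acetonitrile leaves this step's barrier about the same.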